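`C/[N:9]=[N+:4](\C)[N-:1]c1cccc(F)c1.Br[C:2]#[CH:3]`

Two bonds have to be made, N9-C3 and N1-C2, and the labels for them stand on this reaction: `C/[N:9]=[N+:4](\C)[N-:1]c1cccc(F)c1.Br[C:2]#[CH:3]>>C[N:9]1[N:4](C)[N:1](c2cccc(F)c2)[C:2](Br)=[CH:3]1`. The step drawn here, read from left to right, is a 1,3-dipolar cycloaddition of an azimine to an alkyne.

No bond has to be broken outright, so everything else on the drawing is a change in the multiple bonds and the formal charges. The azimine `C/[N:9]=[N+:4](\C)[N-:1]c1cccc(F)c1` is a chain of three nitrogens. N9 sits at one end, carries a methyl group and has a double bond to N4. N4 is the middle atom of the chain; it carries the second methyl group and a formal positive charge. N1 sits at the other end, with a single bond to N4, a formal negative charge and an aryl group, a phenyl ring with fluorine in the meta position. The alkyne `[CH:3]#[C:2]Br` has two carbons joined by a triple bond: C2 carries bromine and C3 carries hydrogen.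

The two ends of the nitrogen chain are the atoms that bond to the alkyne, with N9 going to the hydrogen-bearing C3 and N1 going to the bromine-bearing C2. N9-N4 drops to a single bond, and C3-C2 drops from a triple to a double bond. The aryl ring, the two methyl groups and the carbon-bromine bond are untouched on the drawing.

The product `C[N:9]1[CH:3]=[C:2](Br)[N:1](c2cccc(F)c2)[N:4]1C` has a new five-membered ring of three nitrogens and two carbons, with its one double bond between C2 and C3. The formal charges on N4 and N1 are gone, and C2 now has bromine and N1 as neighbours, while C3 has hydrogen and N9.

In this class two molecules meet at the saddle point; level, geometries and harmonic frequencies: B3LYP-D3(BJ)/def2-SVP, gas phase; both barriers count from the separated molecules. Added here is the change in zero-point energy, the energy that a molecule's vibrations keep even at absolute zero. A correction of +0.7 kcal/mol leads from 11.0 kcal/mol in electronic energy to 11.7 kcal/mol with zero-point energy. Over 338 counted reactions of the class: a median of +1.0 kcal/mol, +0.7 kcal/mol to +1.3 kcal/mol for four in five. Among these reactions a correction of +1.0 kcal/mol brought the electronic barrier to the one with zero-point energy, within a margin of 0.3 kcal/mol, in at least four cases in five. Here: 11.0 kcal/mol plus 1.0 kcal/mol makes 12.0 kcal/mol, against 11.7 kcal/mol computed: 0.3 kcal/mol apart, inside the margin.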